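`CC(=O)[N-:3]/[N+:5](C)=[N:9]/C.C[C:6]#[C:1]CC#N`

Two bonds have to be made, N9-C1 and N3-C6, and none is drawn as broken: `CC(=O)[N-:3]/[N+:5](C)=[N:9]/C.C[C:6]#[C:1]CC#N>>CC(=O)[N:3]1[N:5](C)[N:9](C)[C:1](CC#N)=[C:6]1C`. The step drawn here, read from left to right, is a 1,3-dipolar cycloaddition of an azimine to an alkyne.

Take nothing in that drawing on trust; read it atom by atom. On the left, N3, N5 and N9 form a chain of three nitrogens with N5 in the middle. N3 carries the acetyl group and a formal negative charge. N5 carries a methyl group and a formal positive charge. N9 carries a methyl group and is joined to N5 by a double bond. In the alkyne, C1 and C6 share a triple bond; C6 bears a methyl group, and C1 bears a methylene group that ends in the cyano group. The drawing pairs C1 with N9 and C6 with N3.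

The product holds a five-membered ring. Its members are N3, N5, N9, C1 and C6, and the formal charges are gone. N9-N5 drops to a single bond, and C1-C6 is drawn double on the right. The acetyl group, both methyl groups on nitrogen and the cyano group stay where they were drawn.

Now for what the drawing leaves open. Unless something else is named, an energy here is an electronic energy at B3LYP-D3(BJ)/def2-SVP in the gas phase, and a barrier is counted from the complex of the two partners. The bond orders are of Wiberg's kind, in the IAO basis.

Measure the gaps between N9 and C1 and between N3 and C6. 3% into the stretch of the path in which the bonds change, the electronic energy at B3LYP-D3(BJ)/def2-SVP in the gas phase stands at 9.2 kcal/mol above the complex of the two partners; N9-C1 is 2.58 Å long (bond order 0.07), N3-C6 is 2.59 Å long (0.06).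

Where does the transition state lie? The transition state lies at 39% of the stretch of the path in which the bonds change. How far have the bond changes come at that point? Judged by how far the bond changes have come at the transition state, 30% on average (under 40% early, over 60% late), the transition state is early; the per cent of the stretch says where it lies on the way, which is another measure. How high does the transition state stand? The calculation gives a barrier of 17.1 kcal/mol in electronic energy above the complex of the two partners at B3LYP-D3(BJ)/def2-SVP in the gas phase. Beside it stands a barrier of 19.6 kcal/mol in electronic energy above the complex of the two partners at ωB97M-V/def2-TZVP//B3LYP-D3(BJ)/def2-SVP in the gas phase. Does either new bond stand in front at the transition state? At the transition state, N9-C1 and N3-C6 are about equally far along.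

And over the whole stretch: one bond after the other, or both at once? Along the path N9-C1 and N3-C6 change together. Where does each pass the middle of its change? N9-C1 reaches half of its change at 54% of the stretch of the path in which the bonds change, and N3-C6 reaches half of its change at 55% of that stretch.

Look again at N9-C1 and N3-C6. 52% into the stretch of the path in which the bonds change, the electronic energy at B3LYP-D3(BJ)/def2-SVP in the gas phase stands at 14.9 kcal/mol above the complex of the two partners; N9-C1 is 2.03 Å long (bond order 0.50), N3-C6 is 2.04 Å long (0.45). The point at 52% of that stretch is not the path's end: its energy stands 63.3 kcal/mol above the minimum at the product end of the path. The step carries a -48.4 kcal/mol reaction energy in electronic energy between the minima at the two ends of the path at B3LYP-D3(BJ)/def2-SVP in the gas phase.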